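`CC[N:1]=[N+:5]=[N-:2].CC[C:4](C)=[CH2:7]`

The ring of atoms where the bonds change is N1, N5, N2, C7, C4, five atoms in all, and it exists as a ring only on the product side of the step as drawn: `CC[N:1]=[N+:5]=[N-:2].CC[C:4](C)=[CH2:7]>>CC[N:1]1[N:5]=[N:2][CH2:7][C@@:4]1(C)CC`. As drawn, from left to right, this step is a 1,3-dipolar cycloaddition of an azide to an alkene. The left side has two molecules. The first, `CC[N:1]=[N+:5]=[N-:2]`, is ethyl azide: a chain of three nitrogens, N1, N5, N2, with the ethyl group on N1, a formal plus on N5 and a formal minus on the terminal N2. The second, `[CH2:7]=[C:4](C)CC`, is an alkene with its double bond between C4 and C7. C7 is the methylene end, with two hydrogens, and C4 is the inner carbon, carrying a methyl and an ethyl group. The right side has one molecule, the neutral ring compound `CC[N:1]1[N:5]=[N:2][CH2:7][C@@:4]1(C)CC`, where neither N5 nor N2 carries a formal charge. Two bonds are new: N1-C4 forms, joining the ethyl-bearing nitrogen to the inner alkene carbon, and N2-C7 forms, joining the terminal nitrogen to the methylene end. No bond is lost outright. C4-C7 drops to a single bond, and N1-N5 drops to a single bond. C4 becomes a stereocentre, drawn with one configuration. Throughout this class two molecules become one; the level is B3LYP-D3(BJ)/def2-SVP in the gas phase, for geometries and harmonic frequencies too; both reaction energies are taken between the separate, relaxed molecules of the two sides, the reactant side's energy being taken off the product side's; free energies are for ideal gases at 298.15 K, each species at 1 atm. The electronic reaction energy of this step, -27.8 kcal/mol, becomes -10.0 kcal/mol in free energy: the correction amounts to +17.8 kcal/mol. +14.9 kcal/mol is the entropy term by itself: two freely moving molecules have become one, which trades translation and rotation for vibration; zero-point energy and thermal enthalpy make up the other +2.9 kcal/mol of the correction. Whatever the class, over 22,021 computed steps in which two molecules become one, the largest with 28 non-hydrogen atoms, the median correction is +18.1 kcal/mol, four in five from +16.1 kcal/mol to +19.7 kcal/mol; a step of an unknown class can go by this: add 18.1 kcal/mol to its electronic reaction energy, give or take 2.0 kcal/mol. That count is mostly of cycloadditions, though, and a whole class of any kind can lie outside its margin, often at about 15 kcal/mol. In this class by itself 636 steps are counted: a median correction of +17.5 kcal/mol, with four in five from +16.6 kcal/mol to +18.5 kcal/mol; this step lies inside that range. The reaction energy in free energy of a further step of this class is estimated by its electronic reaction energy plus 17.5 kcal/mol, the margin being 1.0 kcal/mol, that range's farthest reach from its median; such a margin covers the correction alone and says nothing of how accurate either reaction energy is. Here the rule by the count of molecules yields -9.7 kcal/mol and the calculation -10.0 kcal/mol: a gap of 0.3 kcal/mol, inside that rule's margin of 2.0 kcal/mol. By the class's rule the estimate is -27.8 kcal/mol plus 17.5 kcal/mol, or -10.3 kcal/mol: a gap of 0.3 kcal/mol to the computed -10.0 kcal/mol, inside that rule's margin of 1.0 kcal/mol; on this step neither rule is the closer.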